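Start with what you can read off the board. Here is the diene, `Cl/[CH:3]=[CH:8]/[CH:2]=[CH2:4]`, and here is the dienophile, `O=C[C:6](Cl)=[CH2:5]`. Where do the groups sit? C3, at one end of the diene, carries a chlorine, and right next to it stands C8, an inner carbon with one hydrogen. C4, at the other end, is a methylene end, and its neighbour C2 is the second inner carbon. On the dienophile, C6 carries a chlorine and also the formyl group, while C5 is a methylene end with no group at all.

What has to happen? Each end of the diene must bond to one carbon of the dienophile, and a ring of six carbons closes. How many ways are there to do that? Start with two pairings. In the one drawn here, `Cl/[CH:3]=[CH:8]/[CH:2]=[CH2:4].O=C[C:6](Cl)=[CH2:5]>>O=C[C@:6]1(Cl)[CH2:4][CH:2]=[CH:8][C@@H:3](Cl)[CH2:5]1`, C4-C6 forms and C3-C5 forms, and one ring carbon, C5, stands between the two carbons that bear chlorine: this pairing goes by the name meta. In the other, `Cl/[CH:3]=[CH:8]/[CH:2]=[CH2:4].O=C[C:6](Cl)=[CH2:5]>>O=C[C@@:6]1(Cl)[C@H:3](Cl)[CH:8]=[CH:2][CH2:4][CH2:5]1`, C4-C5 forms and C3-C6 forms, and the two carbons that bear chlorine are bonded to each other: this one goes by the name ortho. Either way C2-C8 rises to a double bond, while C4-C2, C8-C3 and C5-C6 drop to single bonds. Each pairing then comes in two shapes with the same bonds. On an endo path the formyl group points towards the diene's two inner carbons, on an exo path away from them. That gives four paths from one pair of molecules: exo meta, exo ortho, endo ortho and endo meta. The endo paths end in `O=C[C@@]1(Cl)CCC=C[C@H]1Cl` for ortho and `O=C[C@@]1(Cl)CC=C[C@@H](Cl)C1` for meta.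

Three questions stand open. How far has each path come at its transition state? How high is each barrier? Which new bond has come further on each path? You need one word on terms before we walk them. By bond order is meant the Wiberg bond order in the IAO basis, at B3LYP-D3(BJ)/def2-SVP.

Take the exo meta path. The optimised structure shows 2.48 Å for C4-C6 and 2.07 Å for C3-C5 at the transition state of the exo meta path. How far have the bonds come? The two forming bonds have made 35% of their change in bond order on average. Now for the energy. The setting, unless another is named: electronic energy, ωB97M-V/def2-TZVP//B3LYP-D3(BJ)/def2-SVP, the gas phase, with a barrier measured from the separated molecules. The exo meta path has a 17.4 kcal/mol barrier in electronic energy above the separated molecules at ωB97M-V/def2-TZVP//B3LYP-D3(BJ)/def2-SVP in the gas phase on the exo meta path.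

Now the other pairing, keeping the exo shape. Here you find 2.00 Å for C4-C5 and 2.74 Å for C3-C6 at the transition state of the exo ortho path, and the two forming bonds have made 33% of their change in bond order on average. This path has a 16.0 kcal/mol barrier in electronic energy above the separated molecules at ωB97M-V/def2-TZVP//B3LYP-D3(BJ)/def2-SVP in the gas phase on the exo ortho path.

Switch to the endo shape on the ortho pairing. The calculation has 1.99 Å for C4-C5 and 2.77 Å for C3-C6 at the transition state of the endo ortho path, and the two forming bonds have made 32% of their change in bond order on average. The path comes to a 15.1 kcal/mol barrier in electronic energy above the separated molecules at ωB97M-V/def2-TZVP//B3LYP-D3(BJ)/def2-SVP in the gas phase on the endo ortho path.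

The fourth path is endo meta, with 2.50 Å for C4-C6 and 2.06 Å for C3-C5 at the transition state of the endo meta path, and the two forming bonds have made 35% of their change in bond order on average. It shows a 16.7 kcal/mol barrier in electronic energy above the separated molecules at ωB97M-V/def2-TZVP//B3LYP-D3(BJ)/def2-SVP in the gas phase on the endo meta path.

Put the two ortho paths side by side. The barrier in electronic energy above the separated molecules at ωB97M-V/def2-TZVP//B3LYP-D3(BJ)/def2-SVP in the gas phase of the exo ortho path and that of the endo ortho path lie 0.9 kcal/mol apart, which counts as about the same, and the endo ortho path and the exo ortho path lie too close to name a winner. And the meta pair? The barrier in electronic energy above the separated molecules at ωB97M-V/def2-TZVP//B3LYP-D3(BJ)/def2-SVP in the gas phase on the endo meta path, 16.7 kcal/mol, and that on the exo meta path, 17.4 kcal/mol, are about the same. Now cross from one pairing to the other, keeping the endo shape. Going from the endo meta path to the endo ortho path lowers the barrier in electronic energy above the separated molecules at ωB97M-V/def2-TZVP//B3LYP-D3(BJ)/def2-SVP in the gas phase by 1.6 kcal/mol, from 16.7 kcal/mol to 15.1 kcal/mol. Cross once more, this time starting from the exo meta path. Going from the exo meta path to the endo ortho path lowers the barrier in electronic energy above the separated molecules at ωB97M-V/def2-TZVP//B3LYP-D3(BJ)/def2-SVP in the gas phase by 2.3 kcal/mol, from 17.4 kcal/mol to 15.1 kcal/mol. Over the four paths you have a range of 2.3 kcal/mol between the lowest and the highest value of the barrier in electronic energy above the separated molecules at ωB97M-V/def2-TZVP//B3LYP-D3(BJ)/def2-SVP in the gas phase in the series.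

And where do the paths end? In rising order of the reaction energy in electronic energy between the separate, relaxed molecules of the two sides at ωB97M-V/def2-TZVP//B3LYP-D3(BJ)/def2-SVP in the gas phase: the endo meta path, -48.6 kcal/mol, and the exo meta path, -48.6 kcal/mol, and the endo ortho path, -48.1 kcal/mol, about the same; the exo ortho path, -46.3 kcal/mol.

Go back to the transition states now and take one question at a time. What stage have they reached? The transition state is early in all four paths. Which new bond has come further on the meta paths? The calculation says that at the transition state of the endo meta path, C3-C5 is further along than C4-C6, and at the transition state of the exo meta path, C3-C5 is further along than C4-C6. And on the ortho paths? At the transition state of the exo ortho path, C4-C5 is further along than C3-C6, and at the transition state of the endo ortho path, C3-C6 is less advanced than C4-C5. How evenly do the two new bonds share the change? In rising order of the synchronicity at the transition state: the endo ortho path, 0.46, and the exo ortho path, 0.50, about the same; the endo meta path, 0.68, and the exo meta path, 0.69, about the same.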